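How high is the barrier of this step, and how far does that number differ from one level of theory to another?

The ring of atoms in which the bonds change is there to read in the reaction as drawn: `O=C(C(F)(F)F)/[CH:9]=[S+:1]/[O-:8].FC[C:5]#[CH:7]>>O=C(C(F)(F)F)[C@H:9]1[S:1][O:8][CH:7]=[C:5]1CF`. At the saddle point the reacting atoms C9, S1, O8, C7 and C5 form a ring of five atoms. The step drawn here, read from left to right, is a 1,3-dipolar cycloaddition of a sulfine (a thiocarbonyl oxide) to an alkyne. This sulfine has two forms, and this step starts from the one with the larger group on carbon across from the oxygen; its barrier and reaction energy count from that form alone.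

Read the left side of the drawing now. C9 carries a carbonyl group with a trifluoromethyl group on it, and C9 is double-bonded to S1, which bears O8. In the alkyne, C5 carries the fluoromethyl group and C7 carries hydrogen. Two bonds form, C9-C5 and O8-C7. C9-S1 drops to a single bond, and the triple bond C5-C7 becomes a double bond.

The saddle point and the minima on both sides were optimised at B3LYP-D3(BJ)/def2-SVP, and each other level here is a single point on those geometries. Two questions stay open. What does a single point at another level do to the barrier, and what height does each level give? Here the level is B3LYP-D3(BJ)/def2-SVP in the gas phase, energies are told in electronic energy and a barrier is measured from the separated molecules, save where something else is named.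

Take B3LYP/6-31G(d) as the first single point. With B3LYP-D3(BJ)/def2-SVP as the reference, B3LYP/6-31G(d)//B3LYP-D3(BJ)/def2-SVP gives a barrier, counted from the separated molecules, that is 7.4 kcal/mol higher, in electronic energy in the gas phase. The second single point is at ωB97X-D/def2-TZVP, with another functional and another basis set. With B3LYP-D3(BJ)/def2-SVP as the reference, ωB97X-D/def2-TZVP//B3LYP-D3(BJ)/def2-SVP gives a barrier, counted from the separated molecules, that is 14.2 kcal/mol higher, in electronic energy in the gas phase.

With both shifts in hand, what height does the barrier have at each level? Keeping the structures of the saddle point and of the minima on both sides as B3LYP-D3(BJ)/def2-SVP gave them, the barrier in electronic energy above the separated molecules in the gas phase is 10.0 kcal/mol at B3LYP-D3(BJ)/def2-SVP, 17.4 kcal/mol at B3LYP/6-31G(d) and 24.2 kcal/mol at ωB97X-D/def2-TZVP.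

And the reaction energy of this step, with the ring closed through C9-C5 and O8-C7? The calculation gives a -66.7 kcal/mol reaction energy at B3LYP-D3(BJ)/def2-SVP in the gas phase, in electronic energy, between the separate, relaxed molecules of the two sides. Next comes a -58.1 kcal/mol reaction energy at B3LYP/6-31G(d)//B3LYP-D3(BJ)/def2-SVP in the gas phase, in electronic energy, between the separate, relaxed molecules of the two sides. Then comes a -53.0 kcal/mol reaction energy at ωB97X-D/def2-TZVP//B3LYP-D3(BJ)/def2-SVP in the gas phase, in electronic energy, between the separate, relaxed molecules of the two sides.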